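I start with what hangs on the reacting atoms in `CC(C)(c1cccc(C(F)(F)F)c1)[CH:7]=[O+:4][BH3-:5]>>CC(C)(c1cccc(C(F)(F)F)c1)[CH2:7][O:4][BH2:5]`. On the left, C7 carries one hydrogen and is drawn with a double bond to O4. Its other neighbour is a carbon with no hydrogen of its own: that carbon holds two methyl groups and a benzene ring, and the ring bears a trifluoromethyl group meta to the point of attachment. O4 has two neighbours, C7 and B5, and is drawn with a formal plus charge. B5 carries three hydrogens, H5 among them, and is drawn with a formal minus charge. So the reactant is a carbonyl oxygen bound to a borane, with a branched carbon right next to the carbonyl carbon. As drawn, from left to right, this step is a hydride shift from boron to carbon in the Lewis adduct of a borane and a carbonyl compound. What has to change can be read by comparing the two ends of the drawing. H5 leaves B5, so B5-H5 breaks and B5 keeps two hydrogens. H5 arrives on C7, so H5-C7 forms and C7 ends up carrying two hydrogens. C7-O4 drops to a single bond. B5-O4 is drawn as a single bond at both ends of the step. One bond forms, one breaks, and H5 is the atom in both. B5 and C7 are bonded to each other at neither end; each is bonded to O4, so H5 moves between two atoms that share O4 as their neighbour. In the product, `[BH2:5][O:4][CH2:7]C(C)(C)c1cccc(C(F)(F)F)c1`, O4 still stands between C7 and B5, and the drawing shows a neutral molecule with no formal charge on either atom. The rest of the molecule stays as it was drawn. The carbon next to C7 keeps its two methyl groups and its benzene ring, the trifluoromethyl group stays in its place on that ring, and C7 keeps the hydrogen it started with. The two hydrogens that remain on B5 stay there from one end of the step to the other. Counted from the minimum at the reactant end of the path, the energies are electronic, at B3LYP-D3(BJ)/def2-SVP in the gas phase; how far a bond has come is measured by the share made of its change in Wiberg bond order from end to end of the path. The barrier comes to 15.0 kcal/mol, the reaction energy to -37.0 kcal/mol. At the saddle point H5-C7 measures 2.09 Å (bond order 0.06) and B5-H5 measures 1.24 Å (bond order 0.88). The 85 steps of its class, computed alike, have a median of 10% for how far the two forming and breaking bonds have come at the saddle point, and eight of ten lie between 4% and 14%; here it is 7% on the mean: this step lies inside that span. Cut in two at their median reaction energy, -37.5 kcal/mol, these steps part so: the more downhill half has its saddle points at a median of 12%, the other half at 10%: 2 points apart, the more downhill half the further along, but step by step the tie is weak (a correlation of -0.16 between reaction energy and progress; short of -0.50): in this class the two halves do not part clearly; this step is of the less downhill half. Taken class by class, 116 classes computed alike: the classes' saddle points lie at a median of 27% in the third with the most downhill median reaction energies (-107.7 kcal/mol to -31.9 kcal/mol), 40% in the middle third, 51% in the third at the uphill end (-6.0 kcal/mol to +37.8 kcal/mol); this step's class, at -37.5 kcal/mol, belongs to the first third; for related steps textbooks know this direction, the more downhill the earlier the saddle point, as the Hammond postulate; inside this step's own class, as said, the halves do not show it. Within 6 points of the median of this step's class: there lie eight of ten or more of its steps, and so much a next step of the class has to allow for.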